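Which bonds does the step `O[CH:8]=[O:6].C[C:9](C)=[CH:2]N>>C[C:9]1(C)[O:6][C@H:8](O)[C@@H:2]1N` make and break, and what does the calculation give for its barrier?

The class of this step gathers steps that start from two molecules, drawn from a public data set and recomputed alike, in each of which, as here, a carbon-carbon bond forms, a carbon-oxygen bond forms, a carbon-carbon double bond becomes a single bond and a carbon-oxygen double bond becomes a single bond. For the class it counts which bonds change and which of them share an atom, nothing else in the molecules; no member has more than 10 non-hydrogen atoms.

C2-C8 and C9-O6 have to be made; C9-C2 drops to a single bond, and C8-O6 drops to a single bond. One molecule is formic acid, whose carbon C8 bears one hydrogen, a hydroxyl group and the doubly bonded oxygen O6. The other is an enamine with a primary amino group. Its double bond joins C9, which bears two methyl groups, to C2, which bears one hydrogen and the amino group. The product is an oxetane, a ring of four atoms with O6 as its one oxygen: C9 now bears O6 beside its two methyl groups, C8 bears O6, the hydroxyl group and a hydrogen, and C2 bears C8, the amino group and a hydrogen. C8 and C2 are drawn as stereocentres.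

The geometries come from B3LYP-D3(BJ)/def2-SVP; the barriers, electronic energies in the gas phase, count from the separated molecules. The barrier of this step: 58.4 kcal/mol at B3LYP/def2-SVP; 52.5 kcal/mol at B3LYP-D3(BJ)/def2-SVP; the move, -5.9 kcal/mol. Over 193 steps of the class, computed alike, that change has a median of -5.7 kcal/mol; its middle eight tenths run from -7.1 kcal/mol to -4.8 kcal/mol: this step lies inside that span. What carries over to a next step computed alike is the barrier at B3LYP/def2-SVP plus the class's median, with an allowance of 1.4 kcal/mol, as an estimate of the barrier at B3LYP-D3(BJ)/def2-SVP: eight of ten or more of the counted steps lay inside. Taken as it is, this step's barrier at B3LYP/def2-SVP misses the one at B3LYP-D3(BJ)/def2-SVP by 5.9 kcal/mol; with the median added the sum reads 52.7 kcal/mol and misses by 0.2 kcal/mol: within the allowance. This step is one of the 193 steps counted.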